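Two bonds have to break in `CC(C)[C:7]1=[CH:1][CH2:5][C:6](=[O:9])[C@@H:3]1C>>CC(C)/[C:7]([CH:1]=[CH2:5])=[CH:3]\C.[C-:6]#[O+:9]`: C5-C6 and C3-C6, the two ring bonds at the carbonyl carbon C6. No new bond between previously unconnected atoms is made; every other connection in the products is already present in the reactant. What changes elsewhere is bond order. The reactant `CC(C)[C:7]1=[CH:1][CH2:5][C:6](=[O:9])[C@@H:3]1C` is a five-membered ring of C1, C5, C6, C3 and C7, a cyclopentenone whose ring double bond C1-C7 is not conjugated with the carbonyl group: the saturated carbons C5 and C3 stand between them. C7 bears the isopropyl group, C3 bears the methyl group and one hydrogen, C5 bears two hydrogens and C1 bears one. Cut both ring bonds at C6, and C5 and C3 are each one bond short, at the two ends of the chain C5, C1, C7, C3. That chain is drawn as a conjugated diene: C5-C1 rises to a double bond, C7-C3 rises to a double bond, and C1-C7 drops to a single bond. The one double bond in the middle of the chain gives way to two at its ends, and every hydrogen stays on its carbon. The product `[CH2:5]=[CH:1]/[C:7](=[CH:3]/C)C(C)C` is this diene, with C5 as a methylene end. C3, a stereocentre in the reactant, is an alkene carbon in the diene, and C7-C3 is drawn with a defined geometry. The departing fragment is C6 with O9, carbon monoxide, `[C-:6]#[O+:9]`: C6-O9 is drawn double in the ketone and triple here, with a formal negative charge on C6 and a formal positive charge on O9. One ring thus gives two separate molecules. All six bond changes belong to one reaction step. How high is its saddle point?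

No structure was relaxed in a solvent: each number there rests on single points at the gas-phase geometries and is set against the gas phase; energies are electronic, at B3LYP-D3(BJ)/def2-SVP, the barrier counted from the minimum at the reactant end of the path; 0.5 kcal/mol or less counts as about the same. In the calculation, the step from the ketone to the diene and carbon monoxide has a barrier of 52.4 kcal/mol in the gas phase. For acetonitrile, the conductor-like model raises the barrier by 1.8 kcal/mol; SMD raises it by 3.1 kcal/mol. For toluene, the conductor-like model raises the barrier by 1.0 kcal/mol; SMD raises it by 2.5 kcal/mol. In the conductor-like model the barrier comes out 0.8 kcal/mol higher in acetonitrile than in toluene. The charges are IAO charges. The labelled atoms are the ring carbons C1, C3, C5, C6 and C7 and the carbonyl oxygen O9: C5-C6 and C3-C6 break, C5-C1 and C7-C3 rise to double bonds, C1-C7 drops to a single bond, and C6-O9 rises to a triple bond. Signs aside, the labelled atoms bear 0.41 e less charge at the transition state than at the reactant end of the path. In every 100 steps computed alike whose labelled atoms bear over 0.10 e less charge, signs aside, at the transition state, acetonitrile in the conductor-like model lowers the barrier in 31, raises it in 34 and leaves it about the same in 35: this step belongs to the 34 with the higher barrier; in SMD acetonitrile raises this step's barrier.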